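`C[N:7](C)[C:3](O)(O)[CH:9]=[CH2:6]`

The bonds to make and break here lie among C3, C6, C9 and N7, in this reaction: `C[N:7](C)[C:3](O)(O)[CH:9]=[CH2:6]>>C[N:7](C)[C@@H:9]1[CH2:6][C:3]1(O)O`. The steps of one class all share one pattern of changing bonds between the same elements; in this step a carbon-carbon bond forms, a carbon-nitrogen bond forms, a carbon-nitrogen bond breaks and a carbon-carbon double bond becomes a single bond; the members are steps that start from one molecule, taken from two public data sets and computed anew. Of a structure only the changing bonds, and which of them have an atom in common, decide on membership; 10 non-hydrogen atoms is the largest member's size. Start with what is drawn on the left. C3 is a saturated carbon carrying two hydroxyl groups, a dimethylamino group through N7, and a vinyl group through C9. C9 holds one hydrogen and is double-bonded to C6, the methylene end of the vinyl group. N7 carries two methyl groups, and C3 is its third partner. Two bonds form, C3-C6 and N7-C9. C3-N7 breaks, so the nitrogen leaves C3 for the neighbouring carbon. C9-C6 drops to a single bond. At the saddle point the reacting atoms form a ring of four atoms. New in the product is a three-membered carbon ring made of C3, C6 and C9. Beyond the ring, C3 now bears its two hydroxyl groups, C9 bears the dimethylamino group and one hydrogen, and C6 is a ring methylene. C9 is a stereocentre in the product as drawn. Both barriers are electronic energies in the gas phase, counted from the minimum at the reactant end of the path, on geometries from B3LYP-D3(BJ)/def2-SVP. At M06-2X/def2-TZVP this step's barrier is 90.6 kcal/mol, at ωB97M-V/def2-TZVP 89.5 kcal/mol: a move by -1.1 kcal/mol. The class's own record, 182 steps computed alike: a median move of -1.1 kcal/mol, eight of ten from -2.2 kcal/mol to -0.2 kcal/mol: this step lies inside that span. For a next step computed alike expect the barrier at ωB97M-V/def2-TZVP within 1.1 kcal/mol of its barrier at M06-2X/def2-TZVP plus the class's median: eight of ten or more of the counted steps lay inside. This step's own barriers, 90.6 kcal/mol at M06-2X/def2-TZVP and 89.5 kcal/mol at ωB97M-V/def2-TZVP, differ by 1.1 kcal/mol; the class's median added gives a sum of 89.5 kcal/mol, 0.0 kcal/mol away: within the allowance. This step is one of the 182 steps counted.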